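`C1CC[CH:7]=[N+:3]([O-:9])C1.CN(C)[C:5]#[N:6]`

Ring to keep in view: C7, N3, O9, C5 and N6, five atoms, and the bonds to follow all lie on it. The reaction as drawn is `C1CC[CH:7]=[N+:3]([O-:9])C1.CN(C)[C:5]#[N:6]>>CN(C)[C:5]1=[N:6][C@@H:7]2CCCC[N:3]2[O:9]1`.

As drawn, from left to right, this step is a 1,3-dipolar cycloaddition of a nitrone to a cyano group.

The nitrone `[O-:9][N+:3]1=[CH:7]CCCC1` is drawn as a six-membered ring. Inside that ring C7 is double-bonded to N3, C7 carries one hydrogen, and the other four ring atoms are methylene carbons. N3 has a formal plus charge. O9 stands outside the ring on N3, with a formal minus charge. The cyano compound `CN(C)[C:5]#[N:6]` has a dimethylamino group on C5, and C5 is triple-bonded to N6.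

Now the other side, `CN(C)[C:5]1=[N:6][C@@H:7]2CCCC[N:3]2[O:9]1`. Two bonds form: C7-N6 and O9-C5. C7-N3 drops to a single bond, and N6-C5 is drawn as a double bond there. Read around the new ring in the product: C5 to O9, O9 to N3, N3 to C7, C7 to N6, N6 back to C5. The old ring and the new one share N3 and C7, and the dimethylamino group stays on C5.

Along the path the labels to follow are C7-N6 and O9-C5, the two new bonds. For the numbers, energies are given in electronic energy at B3LYP-D3(BJ)/def2-SVP in the gas phase and a barrier is counted from the complex of the two partners, unless something else is named. Also, the charges are IAO charges and the bond orders are of Wiberg's kind, in the IAO basis. The path has a single stage.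

Watch C7 against N6 and O9 against C5: once 26% of the stretch of the path in which the bonds change lies behind, the electronic energy at B3LYP-D3(BJ)/def2-SVP in the gas phase has come to 9.8 kcal/mol above the complex of the two partners; C7-N6 measures 2.38 Å (bond order 0.11), O9-C5 measures 2.31 Å (0.13).

Where does the transition state lie? The transition state is reached at 53% of the stretch of the path in which the bonds change. How high does that point stand? The calculation finds a barrier of 14.2 kcal/mol above the complex of the two partners, in electronic energy at B3LYP-D3(BJ)/def2-SVP in the gas phase. Beside it stands a barrier of 14.6 kcal/mol above the complex of the two partners, in electronic energy at ωB97M-V/def2-TZVP//B3LYP-D3(BJ)/def2-SVP in the gas phase.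

How far have the two new bonds come by then? The two forming bonds have made 35% of their change in bond order at the transition state, on average: by that measure (under 40% early, over 60% late) it is early; where it lies on the way, in per cent of the stretch, is another measure. Which of C7-N6 and O9-C5 has come further at the transition state? O9-C5 and C7-N6 are about equally far along at the transition state. Do the two change together or one after the other? Along the path C7-N6 and O9-C5 change together. At which point does each reach the midpoint of its change? C7-N6 reaches half of its change at 63% of the stretch of the path in which the bonds change, and O9-C5 reaches half of its change at 65% of that stretch.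

Now C7 with N6 and O9 with C5 again: once 77% of the stretch of the path in which the bonds change lies behind, the electronic energy at B3LYP-D3(BJ)/def2-SVP in the gas phase has come to 4.1 kcal/mol above the complex of the two partners; C7-N6 measures 1.77 Å (bond order 0.72), O9-C5 measures 1.71 Å (0.67).

From the point at 77% of that stretch the energy has 27.7 kcal/mol yet to fall to the minimum at the product end of the path. The calculation gives a -23.6 kcal/mol reaction energy between the minima at the two ends of the path, in electronic energy at B3LYP-D3(BJ)/def2-SVP in the gas phase.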